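Notes on `COC(OC)[C:2]1=[CH:3][CH2:5][S:6][CH:9]=[CH:1]1>>COC(OC)/[C:2]([CH:3]=[CH2:5])=[CH:1]/[CH:9]=[S:6]`: the one bond to break is S6-C5, and no bond has to be made between atoms that start apart. The step drawn here, read from left to right, is a six-electron ring opening of a 2H-thiopyran, in which the bond from sulfur to the saturated ring carbon breaks, to an open-chain thiocarbonyl compound with a cis middle double bond. The reactant has six ring atoms, running C2, C3, C5, S6, C9, C1 and back to C2, with double bonds at C3-C2 and C1-C9. C5 is the saturated ring carbon, with two hydrogens, and S6 carries nothing beyond its two ring carbons. C3, C9 and C1 each have one hydrogen. C2 is the one substituted ring carbon: it bears a dimethoxymethyl group, a carbon with one hydrogen and two methoxy groups. Once S6-C5 is lost, the ring is open. S6-C9 rises to a double bond, C5-C3 rises to a double bond, and C2-C1 rises to a double bond. C3-C2 drops to a single bond, and C1-C9 drops to a single bond. In the open chain, S6 is a terminal atom bonded to C9 alone, and C5 is a methylene end on C3.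
Gas phase, electronic energies, barriers from the reactant at its lowest located minimum; the geometries come from B3LYP-D3(BJ)/def2-SVP. The barrier of this step: 23.5 kcal/mol at B3LYP-D3(BJ)/def2-SVP; 31.4 kcal/mol at ωB97M-V/def2-TZVP; the move, +7.9 kcal/mol. Computed alike, 290 steps of its class show a median move of +8.0 kcal/mol; the middle eight tenths reach from +7.2 kcal/mol to +8.5 kcal/mol: this step lies inside that span. On a next step computed alike the B3LYP-D3(BJ)/def2-SVP barrier and the class's median together estimate the barrier that ωB97M-V/def2-TZVP would give, allowance 0.8 kcal/mol: no fewer than eight of ten counted steps lay within the allowance. Left as they are, this step's two barriers are 7.9 kcal/mol apart; the sum with the median, 31.5 kcal/mol, is 0.1 kcal/mol off, within the allowance. This step is one of the 290 steps counted.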